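Bonds to settle in `N#C[C:6]#[N+:9][O-:5].C[C:7](C)=[CH:4]C#N>>C[C:7]1(C)[O:5][N:9]=[C:6](C#N)[C@@H:4]1C#N`: C6-C4 forms, O5-C7 forms, and nothing breaks outright as drawn. C4-C7 drops to a single bond. C6-N9 drops to a double bond. N9-O5 is drawn single on both sides.

Now the partners, one at a time. `N#C[C:6]#[N+:9][O-:5]` is a nitrile oxide: a chain of O5, N9 and C6, with a cyano group on C6. N9 carries the formal plus charge and O5 the formal minus charge. `C[C:7](C)=[CH:4]C#N` is the alkene: C7 bears two methyl groups, and C4 bears one hydrogen and a cyano group. Each partner brings one cyano group, and the product keeps both.

Which end goes where, as drawn: O5 ends up on C7, the carbon with the two methyl groups, and C6 ends up on C4, the carbon with the cyano group. At the transition state the reacting atoms C6, N9, O5, C7 and C4 form a ring of five atoms.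

The product is `C[C:7]1(C)[O:5][N:9]=[C:6](C#N)[C@@H:4]1C#N`, an isoxazoline. Walking round its ring: C7, O5, N9, C6, C4 and back to C7, so five ring atoms. C6-N9 is the one double bond in that ring. The formal charges of the nitrile oxide are gone, and every atom in the product is drawn neutral. C4 is now a stereocentre, carrying hydrogen, a cyano group, C6 and C7. C7 holds two methyl groups, so it is no stereocentre. The two cyano groups stand on the neighbouring ring carbons C6 and C4, and the two methyl groups stand on C7, next to O5.

Each number in a solvent rests on single points at the gas-phase geometries, in electronic energy at B3LYP-D3(BJ)/def2-SVP, and is set against the gas phase; the barrier is counted from the complex of the two partners; up to 0.5 kcal/mol counts as about the same. The calculation finds a barrier of 17.5 kcal/mol in the gas phase. Acetonitrile lowers the barrier by 0.3 kcal/mol in the conductor-like model and lowers it by 0.2 kcal/mol in SMD: both count as about the same as in the gas phase. Toluene lowers the barrier by 0.2 kcal/mol in the conductor-like model and raises it by 0.4 kcal/mol in SMD: both count as about the same as in the gas phase. Between the two solvents in the conductor-like model the barrier differs by 0.1 kcal/mol, which counts as about the same. By charge is meant the IAO charge. The labelled atoms are C6, N9 and O5 of the nitrile oxide and C4 and C7 of the alkene: at them C6-C4 and O5-C7 form, C4-C7 drops to a single bond, C6-N9 drops to a double bond, and N9-O5 stays drawn as a single bond. The labelled atoms bear 0.11 e less charge, whatever its sign, at the transition state than at the reactant end of the path. In every 100 of the 7,221 steps computed alike whose labelled atoms bear over 0.10 e less charge, signs aside, at the transition state, acetonitrile in the conductor-like model lowers the barrier in 31, raises it in 32 and leaves it about the same in 37: this step belongs to the 37 with about the same barrier; in SMD acetonitrile leaves this step's barrier about the same.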